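How far along its path does the saddle point of this step lie, and does the step go with the others of its kind?

Let us start with what stands on the reacting atoms in the reaction as drawn, `N#Cc1cccc([C:6]([CH2:1][O:5][CH:9]=[CH2:8])=[CH2:3])c1>>N#Cc1cccc([C:6](=[CH2:1])[CH2:3][CH2:8][CH:9]=[O:5])c1`. Read the reactant from one end. C8 is a methylene end, doubly bonded to C9. C9 carries one hydrogen and is bonded to the ether oxygen, O5. On its other side O5 is bonded to C1, a methylene carbon. C1 is bonded to C6, and C6 is doubly bonded to C3, the second methylene end. That makes a chain of six reacting atoms: C8, C9, O5, C1, C6 and C3. Of these six, C6 is the one atom that bears a group other than hydrogen, and that group is an aryl group: a benzene ring with a cyano group meta to the ring carbon bonded to C6. The ring and the cyano group appear unchanged on both sides of the arrow.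

As drawn, from left to right, this step is a Claisen-type [3,3]-sigmatropic rearrangement of an allyl vinyl or allyl aryl ether, sulfide or amine.

Now compare the two sides atom by atom. One bond forms: C8-C3, which joins the two methylene ends of the chain. One bond breaks: O5-C1, the carbon-oxygen bond of the ether on the side away from the vinyl group. Four further bonds change their order as drawn. C9-O5 rises to a double bond, and C8-C9 drops to a single bond. C1-C6 rises to a double bond, and C6-C3 drops to a single bond. The product is therefore an aldehyde, with C9 as its carbonyl carbon, still carrying its one hydrogen. From C9 the chain runs through C8 and C3 to C6. C6 still bears the aryl group and now holds C1 as a methylene end of its double bond. At the saddle point the six reacting atoms form a ring, and that ring has a boat shape. The two bonds to watch along the path are the forming bond C8-C3 and the breaking bond O5-C1.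

A bond's progress is the share made of its change in Wiberg bond order from end to end of the path; the energies, electronic, in the gas phase, at B3LYP-D3(BJ)/def2-SVP, count from the minimum at the reactant end of the path. The step has a barrier of 29.4 kcal/mol and a reaction energy of -15.8 kcal/mol. The saddle point has C8-C3 at 2.37 Å (bond order 0.32) and O5-C1 at 1.93 Å (bond order 0.42). The 2,117 steps of its class, computed alike, have a median of 44% for how far the two forming and breaking bonds have come at the saddle point, and eight of ten lie between 37% and 54%; here it is 44% on the mean: this step lies inside that span. Of these steps the half with a reaction energy of -16.3 kcal/mol or under has its saddle points at a median of 41%, the other half at 46%: in this class the bonds have come less far at the saddle points of the more downhill steps; this step is of the less downhill half. From class to class: of the 87 classes computed alike, the third whose median reaction energies are the most downhill (-107.9 kcal/mol to -31.5 kcal/mol) has its classes' saddle points at a median of 27%, the middle third 39%, the third at the uphill end (-9.5 kcal/mol to +39.7 kcal/mol) 51%; this step's class, at -16.3 kcal/mol, is of the middle third; for related steps textbooks know this direction, the more downhill the earlier the saddle point, as the Hammond postulate. In this step's class the bonds have come within 10 points of the class's median in eight of ten or more of the steps: so much to allow for on a next step of the class; less far the more downhill that next step is.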